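`O=c1o[cH:5][cH:4][cH:2][cH:1]1.CC(=O)/[CH:7]=[CH:8]/C(F)(F)F>>CC(=O)[C@H:7]1[C@H:5]2OC(=O)[C@H:1]([CH:2]=[CH:4]2)[C@@H:8]1C(F)(F)F`

`O=c1o[cH:5][cH:4][cH:2][cH:1]1.CC(=O)/[CH:7]=[CH:8]/Cl>>CC(=O)[C@@H:7]1[C@@H:5]2OC(=O)[C@@H:1]([CH:2]=[CH:4]2)[C@H:8]1Cl`

Taken from left to right as drawn, the one reaction is a Diels-Alder reaction of a 2-pyrone with an alkene and so is the other.

One group differs between the two drawings: the trifluoromethyl member has a trifluoromethyl group on C8, and the chloro member has a chlorine atom there. On the left-hand side of each reaction stand the pyrone, whose ring holds the carbon atoms C1, C2, C4 and C5 along with a ring oxygen and a ring carbonyl carbon, and, as a separate molecule, an open-chain alkene with the double bond C8-C7, an acetyl group on C7 and the varied group on C8. On the right-hand side of each stands one bicyclic molecule: a six-membered carbon ring spanned by a two-atom bridge, made of the ring oxygen and the carbonyl carbon of the former pyrone. Two bonds are new on the right, C1-C8 and C5-C7, in both reactions. No bond is gone outright; in both, C8-C7, C1-C2 and C4-C5 each drop to a single bond, and C2-C4 rises to a double bond. The changed group sits directly on one of the atoms whose bonds change: on the left C8 is an alkene carbon, on the right it is a ring carbon bonded to C1 and C7. In the chloro member the chlorine atom is attached to C8 itself; in the trifluoromethyl member the group's carbon is attached to C8, and the three fluorine atoms are on that carbon.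

Lower means more negative or less positive, and a lower member is named only where the two differ by more than 1.0 kcal/mol; neither kind of energy has structures of its own: structures and harmonic frequencies are those of B3LYP-D3(BJ)/def2-SVP; a reaction energy is, for both members, the difference between the separate, relaxed molecules of the two sides, left-hand side subtracted from right-hand side; only the kind of energy changes; level and medium stay B3LYP-D3(BJ)/def2-SVP and the gas phase; the conditions behind a free energy are an ideal gas at 1 atm for each molecule, and 298.15 K; where two molecules become one, the free motion of two is traded for vibration in one, and the entropy so lost puts the reaction energy in free energy above the electronic one. The trifluoromethyl member has a reaction energy of -27.5 kcal/mol in electronic energy, the chloro member one of -23.5 kcal/mol: a difference of 4.0 kcal/mol, and the trifluoromethyl member lies lower. In free energy the trifluoromethyl member shows a reaction energy of -8.5 kcal/mol, the chloro member one of -5.0 kcal/mol: a difference of 3.5 kcal/mol, and the trifluoromethyl member lies lower. The difference, the chloro member's reaction energy less the trifluoromethyl member's, is what a formal exchange would cost or give: the chloro member's reaction forwards together with the trifluoromethyl member's backwards. The trifluoromethyl member's reaction energy shifts by +19.0 kcal/mol between electronic energy and free energy; the chloro member's shifts by +18.5 kcal/mol; the difference reads +4.0 kcal/mol in electronic energy and +3.5 kcal/mol in free energy and so changes by 0.5 kcal/mol. Within the class (178 counted pairs from 125 reactions), the median sizes are 18.7 kcal/mol for the shift of a reaction energy and 0.3 kcal/mol for the change of a difference; in eight pairs out of ten the change stays at 0.7 kcal/mol or less; for the 124 pairs that can be ranked in electronic energy, the ranking in free energy is the same in 109, reversed in none and too close to call in 15; that count includes this pair. If a further pair from the class is to be judged, the difference in free energy can be put equal to the one in electronic energy, a rule that is off by 0.7 kcal/mol or less eight times out of ten; in 109 of the 124 ranked pairs the lower member stays the same; for a single reaction energy the median shift is 18.7 kcal/mol, two times the difference's 0.3 kcal/mol or more; agreement between the two settings is counted; the accuracy of the harmonic treatment is a separate matter. In this pair the difference changes by 0.5 kcal/mol, within the rule's 0.7 kcal/mol; the ranking is the same both times: the trifluoromethyl member lies lower in electronic energy and in free energy.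

How often such an estimate holds was counted on some computed cases of the class; for further cases it may hold less often.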